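Start with what the drawing can vouch for: the groups on the reacting atoms. The step as drawn is `[N-:7]=[N+:9]=[O:1].c1cc(C[C:4]#[CH:6])co1>>c1cc(C[c:4]2[n:7][n:9][o:1][cH:6]2)co1`. On the alkyne, C4 carries a methylene group, and that methylene group joins a furan ring; C6 carries one hydrogen. In the other molecule, O1 and N7 are the two ends of a chain of three atoms, with N9 in the middle, bonded to both. The positive formal charge stands on N9 and the negative one on N7. Two bonds form: O1-C6 and N7-C4. In the product, C4, N7, N9, O1 and C6 make up a new ring of five atoms, and the methylene group and the furan ring stay attached to C4.

As drawn, from left to right, this step is a 1,3-dipolar cycloaddition of nitrous oxide to an alkyne.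

The drawing stops there; it carries no energy. So what has to be known next? Where the structures behind any number come from. The saddle point and the minima on both sides were optimised at B3LYP-D3(BJ)/def2-SVP in the gas phase, and every other level here is a single point on those geometries. At the saddle point the reacting atoms form a ring of five atoms. How high is the barrier at each level? How far does the number differ from level to level? And what does each level say of the reaction energy?

A sceptic asks next what each figure is counted from. Energies are given in electronic energy at B3LYP-D3(BJ)/def2-SVP in the gas phase and a barrier is counted from the separated molecules, unless something else is named.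

Differences come ahead of the barriers themselves. What does the first single point do to the number? In electronic energy in the gas phase, the change from B3LYP-D3(BJ)/def2-SVP to B3LYP/6-31G(d)//B3LYP-D3(BJ)/def2-SVP raises the barrier, counted from the separated molecules, by 2.0 kcal/mol. Now take a different functional, with the basis set of the geometry's own level: in electronic energy in the gas phase, the change from B3LYP-D3(BJ)/def2-SVP to PBE0-D3(BJ)/def2-SVP//B3LYP-D3(BJ)/def2-SVP moves the barrier, counted from the separated molecules, by 0.4 kcal/mol: the two values count as about the same. The same functional with the other basis set comes next: in electronic energy in the gas phase, the change from B3LYP-D3(BJ)/def2-SVP to PBE0-D3(BJ)/def2-TZVP//B3LYP-D3(BJ)/def2-SVP raises the barrier, counted from the separated molecules, by 2.8 kcal/mol. One functional remains to be asked about. In electronic energy in the gas phase, the change from B3LYP-D3(BJ)/def2-SVP to M06-2X/def2-TZVP//B3LYP-D3(BJ)/def2-SVP raises the barrier, counted from the separated molecules, by 8.5 kcal/mol.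

Those are differences, and a careful reader wants the values as well. The calculation starts from a barrier of 22.8 kcal/mol at B3LYP-D3(BJ)/def2-SVP in the gas phase, in electronic energy, above the separated molecules. In the same order, the first single point brings a barrier of 24.8 kcal/mol at B3LYP/6-31G(d)//B3LYP-D3(BJ)/def2-SVP in the gas phase, in electronic energy, above the separated molecules. Then comes a barrier of 23.2 kcal/mol at PBE0-D3(BJ)/def2-SVP//B3LYP-D3(BJ)/def2-SVP in the gas phase, in electronic energy, above the separated molecules. The next value is a barrier of 25.6 kcal/mol at PBE0-D3(BJ)/def2-TZVP//B3LYP-D3(BJ)/def2-SVP in the gas phase, in electronic energy, above the separated molecules. The list closes with a barrier of 31.3 kcal/mol at M06-2X/def2-TZVP//B3LYP-D3(BJ)/def2-SVP in the gas phase, in electronic energy, above the separated molecules.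

That leaves the other end of the path: what separates the molecules on the left of the drawing from the product on the right? Computed, the step has a reaction energy of -46.0 kcal/mol at B3LYP-D3(BJ)/def2-SVP in the gas phase, in electronic energy, between the separate, relaxed molecules of the two sides. The first single point brings a reaction energy of -46.4 kcal/mol at B3LYP/6-31G(d)//B3LYP-D3(BJ)/def2-SVP in the gas phase, in electronic energy, between the separate, relaxed molecules of the two sides. Then comes a reaction energy of -52.1 kcal/mol at PBE0-D3(BJ)/def2-SVP//B3LYP-D3(BJ)/def2-SVP in the gas phase, in electronic energy, between the separate, relaxed molecules of the two sides. The next value is a reaction energy of -48.6 kcal/mol at PBE0-D3(BJ)/def2-TZVP//B3LYP-D3(BJ)/def2-SVP in the gas phase, in electronic energy, between the separate, relaxed molecules of the two sides. The list closes with a reaction energy of -43.6 kcal/mol at M06-2X/def2-TZVP//B3LYP-D3(BJ)/def2-SVP in the gas phase, in electronic energy, between the separate, relaxed molecules of the two sides.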